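`[H]/N=C([N:9]=C)/[CH:5]=[CH:2]\C`

Which change do the bonds C2-N9 and C5-C2 undergo in `[H]/N=C([N:9]=C)/[CH:5]=[CH:2]\C>>[H]/N=C1\[N+:9](=C)[C@H:2](C)[CH-:5]1`, and how far does the barrier of this step move between two kinds of calculation? The steps classed with this one are steps that start from one molecule, taken from a public data set and computed anew; they share one pattern of bonds with it: a carbon-nitrogen bond forms and a carbon-carbon double bond becomes a single bond. Membership goes by the changing bonds and by which of them share an atom, not by what else the molecule bears; the largest member has 10 non-hydrogen atoms. The reactant is an open chain with a branch at an unlabelled central carbon. That carbon has three neighbours: C5, N9, and a nitrogen that bears one hydrogen and is double-bonded to the central carbon. N9 is single-bonded to the central carbon and double-bonded to a methylene end. C5 bears one hydrogen and is double-bonded to C2, which bears one hydrogen and a methyl group. Along the chain, C2 and N9 are linked through C5 and the central carbon, so C2-N9 closes a ring. In the same step, C5-C2 drops to a single bond. New in the product is a four-membered ring of the central carbon, N9, C2 and C5. N9 now has a formal positive charge and three neighbours: the central carbon, C2 and the methylene end. C5 has a formal negative charge and still bears its hydrogen. C2 is now a stereocentre, with its hydrogen and methyl group beside N9 and C5. Gas phase, electronic energies, barriers from the minimum at the reactant end of the path; the geometries come from B3LYP-D3(BJ)/def2-SVP. 58.1 kcal/mol at M06-2X/def2-TZVP, 58.2 kcal/mol at ωB97M-V/def2-TZVP: this step's barrier moves by +0.1 kcal/mol between the two. The 96 steps of its class computed alike show -1.2 kcal/mol in the median for that change, eight of ten between -2.0 kcal/mol and 0.0 kcal/mol: this step lies over the upper end of that span. The barrier at ωB97M-V/def2-TZVP of a next step computed alike is estimated by its barrier at M06-2X/def2-TZVP with the class's median added, give or take 1.2 kcal/mol: eight of ten or more of the counted steps lay inside. Taken as it is, this step's barrier at M06-2X/def2-TZVP misses the one at ωB97M-V/def2-TZVP by 0.1 kcal/mol; adding the median gives 56.9 kcal/mol and leaves 1.3 kcal/mol: outside the allowance; here the barrier at M06-2X/def2-TZVP taken as it is lies nearer than the sum. This step is itself among the 96 steps counted.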